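What can be read off the drawing before any number is known? The reactant is `[H]/N=[CH:4]/[CH2:9][CH2:8][O:7]N`. C4 is the carbon of an imine group and carries one hydrogen; its nitrogen carries a hydrogen as well. C4 is bonded to the methylene carbon C9, C9 to the methylene carbon C8, and C8 to the oxygen O7, which bears an amino group. The products are `[CH2:8]=[CH2:9]` and `[H]/N=[CH:4]/[O:7]N`. So C4-O7 forms, C9-C4 breaks and C8-O7 breaks, and C8-C9 rises to a double bond. The four reacting atoms close a ring of four atoms at the transition state.

What would one make of this without a computer? The forecaster reasoned that a four-centre change of this kind should cost a great deal, with only limited relief from the substituents. It thought that the amino group on O7 would make the oxygen a better nucleophile toward C4, and that the imine nitrogen could take up the charge shifting at C4. The forecaster argued that the departing ethylene would pull the transition state toward the middle of the path. It expected all bond changes to pass through one transition state. The forecaster pictured O7 displacing C9 from C4 in a substitution-like way, so that C9-C4 would loosen ahead of C8-O7. It reasoned that an opposite sequence would leave an unstabilised primary cation on C8.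

Before any of this can be tested, two conventions have to be fixed. For the energies, energies are given in electronic energy at B3LYP-D3(BJ)/def2-SVP in the gas phase, unless something else is named, and a barrier is counted from the minimum at the reactant end of the path. For the bonds, the bond orders are of Wiberg's kind, in the IAO basis.

Where is the top of the path, and where do the three bonds of the ring stand there? The transition state comes at 51% of the stretch of the path in which the bonds change. In the calculation, 51% into the stretch of the path in which the bonds change, the electronic energy at B3LYP-D3(BJ)/def2-SVP in the gas phase stands at 72.4 kcal/mol above the minimum at the reactant end of the path; C4-O7 is 1.62 Å long (bond order 0.63), C9-C4 is 1.77 Å long (0.64), C8-O7 is 1.96 Å long (0.40). As to the place of the saddle point, the blind forecast that the transition state would be central holds: judged by how far the bond changes have come, the transition state is central.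

How high is that, stated as a barrier? The path's own answer is a 72.4 kcal/mol barrier in electronic energy above the minimum at the reactant end of the path at B3LYP-D3(BJ)/def2-SVP in the gas phase. A second energy on the same geometry gives a 78.4 kcal/mol barrier in electronic energy above the minimum at the reactant end of the path at ωB97M-V/def2-TZVP//B3LYP-D3(BJ)/def2-SVP in the gas phase. On the height, the blind forecast of 55.0 kcal/mol for the barrier in electronic energy above the minimum at the reactant end of the path at B3LYP-D3(BJ)/def2-SVP in the gas phase was 17.4 kcal/mol too low.

Which of the two breaking bonds goes ahead of the other? What has to be known is where each bond passes the midpoint of its change. The computed path says that C9-C4 is half changed at 58% of the stretch of the path in which the bonds change, and that C8-O7 is half changed at 46% of that stretch. For the new bond, C4-O7 is half changed at 46% of that stretch. Concerning the sequence, the blind forecast that C9-C4 would change before C8-O7 along the path has the numbers leaning against it: they put C8-O7 ahead, though not by enough on every measure for a firm call.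

Does the path pause anywhere between these changes? The forecast that the path would run in one stage holds: along the path the bonds change in one stage.

What remains to be looked at is the far end, where ethylene and the fragment holding C4 and O7 should be recognisable as separate pieces. There, 100% into the stretch of the path in which the bonds change, the electronic energy at B3LYP-D3(BJ)/def2-SVP in the gas phase stands at 32.6 kcal/mol above the minimum at the reactant end of the path; C4-O7 is 1.38 Å long (bond order 0.96), C9-C4 is 2.53 Å long (0.04), C8-O7 is 2.38 Å long (0.03).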